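A: On seeing `O=C[C:6]#[C:9][CH2:3][O:8][CH:2]=[CH2:5]`, the forecaster thought of a sigmatropic shift through a ring of six reacting atoms. The vinyl carbons C5 and C2, the ether oxygen O8, the methylene C3 and the alkyne carbons C9 and C6 make up that ring.

B: What do the drawn structures ask for?

A: C5-C6 forms. O8-C3 breaks. The product is `O=C[C:6]([CH2:5][CH:2]=[O:8])=[C:9]=[CH2:3]`, with an allene where the alkyne stood and a new aldehyde at C2.

B: How did the forecaster get from there to a barrier?

A: The forecaster reasoned that the alkyne would have to bend and that the allene product would be costly next to an alkene. It reasoned that this should make the climb harder than for an allyl vinyl ether. The forecaster argued that the aldehyde group on C6 should ease the climb again, since it expected that group to steady negative charge building up at the receiving carbon.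

B: And the geometry of the saddle point?

A: The forecaster pictured a forming bond that would still be long. It expected the ether bond to be strongly stretched as well, with breaking running further than forming.

B: Did it commit to a position along the path?

A: The forecaster thought the new carbonyl should make the reaction give off heat, so that the saddle point should not come late. The forecaster judged that the elongated breaking bond should place the transition state at the centre of the path, and central was its guess.

B: Then to the optimised structure. Is it a proper saddle point?

A: It has a single imaginary frequency of 414i cm-1. In that mode, C5-C6 makes up 96% of the stretching of the two forming and breaking bonds in the imaginary mode.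

B: How long is the new bond there?

A: The calculation finds C5-C6 measuring 2.01 Å at the transition state, on its way to C5-C6 measuring 1.51 Å at the product end of the path. The blind forecast of 2.20 Å for C5-C6 at the transition state is 0.19 Å longer than the calculated value.

B: And the ether bond?

A: It starts as O8-C3 measuring 1.41 Å at the reactant end of the path, and the saddle point shows O8-C3 measuring 1.52 Å at the transition state. For this distance, the forecast of 1.95 Å for O8-C3 is 0.43 Å longer than the calculated value.

B: Lengths are one gauge. What do the bond orders say?

A: A word on terms: by bond order is meant the Wiberg bond order in the IAO basis, by charge the IAO charge, at B3LYP-D3(BJ)/def2-SVP. The saddle point has C5-C6 with a bond order of 0.42 at the transition state and O8-C3 with a bond order of 0.80.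

B: The four bonds that only change order?

A: Around the ring one meets C2-O8 with a bond order of 1.24, C3-C9 with a bond order of 1.16 and C5-C2 with a bond order of 1.49. The former triple bond appears as C9-C6 with a bond order of 2.20.

B: Expressed as progress?

A: C5-C6 stands at 42% of its change in bond order, and O8-C3 stands at 16% of its change in bond order. The forecaster's guess that breaking would run further than forming does not hold. As for the sequence, along the path O8-C3 lags behind C5-C6.

B: Is there any intermediate between the two events?

A: The path runs in one stage.

B: And the average of the two?

A: The two forming and breaking bonds have made 29% of their change in bond order on average at the transition state. On where the saddle point lies, the blind forecast that the transition state would be central does not hold: the transition state is early.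

B: Now the energies. Under which convention?

A: Unless something else is named, an energy here is an enthalpy at ωB97M-V/def2-TZVP on geometries from B3LYP-D3(BJ)/def2-SVP in the gas phase, and a barrier is counted from the minimum at the reactant end of the path. Between the two ends the computed result is a -28.7 kcal/mol reaction energy in enthalpy between the minima at the two ends of the path at ωB97M-V/def2-TZVP//B3LYP-D3(BJ)/def2-SVP in the gas phase.

B: How high is the climb?

A: The rearrangement has a barrier of 24.5 kcal/mol in enthalpy above the minimum at the reactant end of the path at ωB97M-V/def2-TZVP//B3LYP-D3(BJ)/def2-SVP in the gas phase. The blind forecast of 27.5 kcal/mol for the barrier in enthalpy above the minimum at the reactant end of the path at ωB97M-V/def2-TZVP//B3LYP-D3(BJ)/def2-SVP in the gas phase lies 3.0 kcal/mol over the calculated value.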